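The bonds to be made and broken, named by their atom labels, are read from the labelled reaction `O=[C:2]=[C:5](Cl)Cl.CC(=O)N(C)[C:4]#[C:8]C(F)(F)F>>CC(=O)N(C)[C:4]1=[C:8](C(F)(F)F)[C:5](Cl)(Cl)[C:2]1=O`. The step drawn here, read from left to right, is a [2+2] cycloaddition of a ketene with an alkyne to a cyclobutenone. Two bonds form, C5-C8 and C2-C4, and none breaks. One molecule is dichloroketene, a linear chain of oxygen, C2 and C5 with a double bond on each side of C2, and with two chlorine atoms on C5. The other molecule is an alkyne with C4 and C8 as its two triple-bonded carbons. C4 bears a nitrogen atom that also carries a methyl group and an acetyl group, while C8 bears a trifluoromethyl group. Each ketene carbon finds its partner at one end of the alkyne: C2 joins C4, and C5 joins C8. C5-C2 drops to a single bond. C4-C8 is drawn triple in the alkyne and double in the product. The product is a four-membered carbocycle with the ring sequence C2, C4, C8, C5. The oxygen on C2 stands outside the ring as a carbonyl group, and the ring double bond places the nitrogen substituent on the carbon next to that carbonyl carbon. The trifluoromethyl group lies on the ring carbon next to the one with the two chlorine atoms. Each barrier stands above the separated molecules; a solvent model enters by single points alone, on the geometries optimised in the gas phase; the barriers told here are electronic energies, all at B3LYP-D3(BJ)/def2-SVP. For this step a barrier of 14.1 kcal/mol in the gas phase stands beside one of 13.7 kcal/mol in a conductor-like polarizable continuum model of toluene: the change of medium shifts the barrier by -0.4 kcal/mol. Across the 102 steps counted in this class, the shifts centre on a median of -0.9 kcal/mol, with eight of ten inside -1.5 kcal/mol to -0.2 kcal/mol; this step is one of the counted; it lies within that span. With a further step of the class in view, the class's rule gives that step's barrier in the conductor-like model of toluene as the one in the gas phase less 0.9 kcal/mol, the margin being 0.7 kcal/mol, the farthest that the span runs from its median; such a margin leaves the continuum model's own error aside; with 0.7 kcal/mol of margin on 0.9 kcal/mol, eight cases of ten share the sign of the shift, while its size runs from -1.5 kcal/mol to -0.2 kcal/mol: which way is settled, how far is not. For the step at hand, 14.1 kcal/mol less 0.9 kcal/mol gives 13.2 kcal/mol, beside 13.7 kcal/mol computed in the conductor-like model of toluene; the two lie 0.5 kcal/mol apart, inside the margin; had nothing been taken off, only 0.4 kcal/mol would lie between the two: this step is served better without the rule.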